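Picture yourself with only the drawn structures in front of you. The forecaster thought first of a group transfer through a small ring, with the hydrogen shared between two carbons while the oxygen bridges them. The forecaster pictured the hydrogen moving with its electron pair toward the middle carbon of the cumulated partner. It reasoned that the oxygen would then turn on the carbon that the hydrogen leaves. The forecaster argued, mistakenly, that only the neighbouring nitrogen lone pairs could take up the developing charges, since both molecules are small and unsubstituted; in fact a lone pair can stabilise only the positive charge, and the oxygen can take up negative charge. The forecaster judged that a hydrogen would not leave such a carbon willingly, so the climb should be that of a typical four-centre hydrogen transfer. The forecaster assumed a product somewhat more stable than the starting pair, so the saddle point should sit in the middle of the path. The breaking bond to hydrogen was expected to be stretched with the hydrogen still in transit, and the new bond to oxygen was expected to be long yet clearly forming.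

Now to the case itself. Who is who? Let me name them: partner A is `[CH2:2]=N`, which bears C2 and H2, and partner B is `N=[C:5]=[O:9]`, which bears C5 and O9. As drawn, C2-H2 breaks, C5-H2 forms and C2-O9 forms, and the reacting atoms make a ring of four atoms at the transition state.

Where does the hydrogen sit at the saddle point? You start from a C2-H2 distance of 1.11 Å at the reactant end of the path, and the optimised saddle point has a C2-H2 distance of 1.51 Å at the transition state. The forecast of 1.40 Å for C2-H2 is 0.11 Å shorter than the calculated value and counts as a hit. On the receiving side you find a C5-H2 distance of 1.27 Å.

And the oxygen? The computed structure shows a C2-O9 distance of 2.00 Å, against a C2-O9 distance of 1.38 Å at the product end of the path. For this contact, the blind forecast of 1.88 Å for C2-O9 at the transition state is 0.12 Å shorter than the calculated value and counts as a hit.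

What moves in the imaginary mode? The saddle point carries a single imaginary frequency of 1054i cm-1, and of the stretching of the three forming and breaking bonds in the imaginary mode, C2-H2 makes up 63%. Beside that, of the stretching of the three forming and breaking bonds in the imaginary mode, C2-O9 makes up 4%.

How high is the climb? A word on conventions before any energy: energies are given in electronic energy at B3LYP-D3(BJ)/def2-SVP in the gas phase, unless something else is named, and a barrier is counted from the complex of the two partners. You can split the cost between the two molecules. Bending the one takes 41.0 kcal/mol of electronic energy to distort partner A into its transition-state shape at B3LYP-D3(BJ)/def2-SVP in the gas phase. Bending the other takes 37.3 kcal/mol of electronic energy to distort partner B into its transition-state shape at B3LYP-D3(BJ)/def2-SVP in the gas phase. What comes back is an electronic interaction energy of -9.7 kcal/mol between the two distorted partners at the transition state at B3LYP-D3(BJ)/def2-SVP in the gas phase. Two further levels come next. One yields a barrier of 76.5 kcal/mol in electronic energy above the complex of the two partners at M06-2X/def2-TZVP//B3LYP-D3(BJ)/def2-SVP in the gas phase. The other yields a barrier of 76.0 kcal/mol in electronic energy above the complex of the two partners at ωB97M-V/def2-TZVP//B3LYP-D3(BJ)/def2-SVP in the gas phase. At the level of the geometries the calculation finds a barrier of 72.4 kcal/mol in electronic energy above the complex of the two partners at B3LYP-D3(BJ)/def2-SVP in the gas phase. As to the height, the blind forecast of 42.0 kcal/mol for the barrier in electronic energy above the complex of the two partners at B3LYP-D3(BJ)/def2-SVP in the gas phase lies 30.4 kcal/mol under the calculated value.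

How far have the bonds come at the top? One more convention: by bond order is meant the Wiberg bond order in the IAO basis, by charge the IAO charge. Bond by bond, C2-H2 has covered 69% of the way to its product bond order at the transition state, and C5-H2 has covered 60% of the way to its product bond order. For the bond to oxygen, C2-O9 has covered 28% of the way to its product bond order. Over all of them, the three forming and breaking bonds have made 52% of their change in bond order on average. On the place of the saddle point along the path, the blind forecast that the transition state would be central holds: this is a central transition state.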